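What happens to the bonds in `N/[CH:3]=[CH:8]\C[CH:4]=[O:9]>>N[C@@H:3]1[O:9][C@@H:4]2C[C@@H:8]21`, and what barrier does that step have?

C4-C8 and C3-O9 are the two bonds to make, while C3-C8 and C4-O9 each drop to a single bond. What changes in this step is this: a carbon-carbon bond forms, a carbon-oxygen bond forms, a carbon-carbon double bond becomes a single bond and a carbon-oxygen double bond becomes a single bond; the class of this step holds steps that start from one molecule, taken from a public data set and computed anew, that share one pattern of such changes with it. The class takes in which changing bonds share an atom and leaves out all else in a structure; in size the members go up to 9 non-hydrogen atoms.

Start with the molecule on the left of the arrow. It is an open chain of four carbons with a nitrogen at one end and an oxygen at the other. C3 bears the amino group and one hydrogen, and with C8 it forms the double bond of an enamine. C8 bears one hydrogen and is joined to a methylene carbon, and the amino group and that methylene carbon stand cis across the double bond as drawn. The methylene carbon links C8 to C4, an aldehyde carbon with one hydrogen and a double bond to O9. At the saddle point C3, C8, C4 and O9 form a ring of four atoms.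

The product holds two rings that share the new C4-C8 bond. One is a three-membered ring of C4, C8 and the methylene carbon. The other is a four-membered ring of C3, O9, C4 and C8, with O9 as its ether oxygen. C3 now bears the amino group and O9 on one carbon, C4 bears O9 and C8, and C8 bears C3 and C4.

The two barriers are taken from the minimum at the reactant end of the path; one level serves throughout, B3LYP-D3(BJ)/def2-SVP in the gas phase, for geometries and harmonic frequencies too; in this class one molecule passes through the saddle point. Zero-point energy is what a molecule's vibrations keep at absolute zero; a barrier takes in its change from starting point to saddle point. A correction of -1.5 kcal/mol leads from this step's barrier of 62.9 kcal/mol in electronic energy to 61.4 kcal/mol with zero-point energy. Among 107 steps of this class the correction runs from -2.5 kcal/mol to -1.0 kcal/mol in four cases of five, with -1.6 kcal/mol as its median; the step told here lies inside that range. The rule to carry over: electronic barrier less 1.6 kcal/mol gives the barrier with zero-point energy, within 0.9 kcal/mol for at least four in five counted steps. Applied here the rule yields 61.3 kcal/mol, the calculation 61.4 kcal/mol; that leaves 0.1 kcal/mol, which is inside the margin.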